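`CC[C@:7]1(C2CCC2)[CH2:5][C:3](=O)[O:1]1`

Both reactions start from the same four-membered ring, made up of O1, C3, C5 and C7, with a carbonyl oxygen on C3, a methylene at C5 and an ethyl group on C7. The cyclobutyl member is drawn as `CC[C@:7]1(C2CCC2)[CH2:5][C:3](=O)[O:1]1>>CC[C:7](C1CCC1)=[CH2:5].O=[C:3]=[O:1]`. Reading the two sides atom by atom, C5-C3 breaks and C7-O1 breaks in the same step, while C5-C7 rises to a double bond and O1-C3 rises to a double bond. The ring thus comes apart into carbon dioxide and an alkene whose double bond joins C5 and C7. The same four bonds change in the 3,5-difluorophenyl member, `CC[C@@]1(c2cc(F)cc(F)c2)CC(=O)O1`.

One group differs: the substituent on C7. In the cyclobutyl member it is a saturated four-membered carbon ring joined through one ring carbon; in the 3,5-difluorophenyl member it is a six-membered benzene ring with fluorine at both meta positions. C7 is itself a reacting atom, and it loses its bond to O1. The change therefore stands directly on an atom that gives up a bond.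

What does this one group do to the barrier? For the energies that answer this, barriers are counted from the reactant at its lowest located minimum; unless something else is named they are given in electronic energy, in the gas phase, at ωB97M-V/def2-TZVP//B3LYP-D3(BJ)/def2-SVP. In the calculation, going from the 3,5-difluorophenyl member to the cyclobutyl member lowers the barrier in electronic energy above the reactant at its lowest located minimum at ωB97M-V/def2-TZVP//B3LYP-D3(BJ)/def2-SVP in the gas phase by 3.4 kcal/mol, from 40.2 kcal/mol to 36.8 kcal/mol.

Next come the two transition states. For what follows, bond orders are Wiberg bond orders in the IAO basis and charges are IAO charges, at B3LYP-D3(BJ)/def2-SVP. The transition state is central in both members. The varied group stands on C7. The bond to ask about next is C7-O1, and then C5-C3, which joins C5 to the carbonyl carbon. Which of these two breaking bonds has come further in each member? At the transition state of the cyclobutyl member, C5-C3 is less advanced than C7-O1, and at the transition state of the 3,5-difluorophenyl member, C7-O1 is further along than C5-C3.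

Now the lengths of those two bonds and the charges on the other ring atoms. Between the two members, the two members are about the same in the C5-C3 distance, the C7-O1 distance, the charge on C5, the charge on O1 and the charge on C3, all at the transition state. That leaves C7, the atom bearing the varied group. What charge does it carry at the saddle point? The charge on C7 at the transition state of the 3,5-difluorophenyl member, 0.24 e, is more negative than that at the transition state of the cyclobutyl member, 0.27 e.

Where does each step end? Each gives carbon dioxide and an alkene with the varied group on C7, `C=C(CC)C1CCC1` for the cyclobutyl member and `C=C(CC)c1cc(F)cc(F)c1` for the 3,5-difluorophenyl member. For these end points, the reaction energy in electronic energy between the separate, relaxed molecules of the two sides at ωB97M-V/def2-TZVP//B3LYP-D3(BJ)/def2-SVP in the gas phase for the 3,5-difluorophenyl member, -6.5 kcal/mol, is lower than that for the cyclobutyl member, -3.6 kcal/mol. Side by side at the level of the geometries, the barrier in electronic energy above the reactant at its lowest located minimum at B3LYP-D3(BJ)/def2-SVP in the gas phase for the 3,5-difluorophenyl member, 34.0 kcal/mol, is higher than that for the cyclobutyl member, 31.9 kcal/mol.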